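The step `[F:9][C:1][Cl:7].N#CC[SiH3:8]>>N#CC[SiH2:8][C@H:1]([F:9])[Cl:7]` makes two bonds, C1-Si8 and C1-H8, and breaks one, Si8-H8. As drawn, from left to right, this step is an insertion of a singlet carbene into the Si-H bond of a hydrosilane. On the left C1 carries two atoms, F9 and Cl7, and Si8 carries three hydrogens, H8 among them, beside a methylene carbon that bears the cyano group. On the right C1 carries four atoms, F9, Cl7, the former H8 and Si8, and H8 has moved from silicon to carbon.

One saddle point connects the two sides, yet its barrier can be quoted as several numbers, all correct. How high is that barrier? In which kind of energy is the height given, and from which starting point is it counted? What does each choice do to the number?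

The count needs a convention: unless something else is named, an energy here is an electronic energy at ωB97M-V/def2-TZVP on geometries from B3LYP-D3(BJ)/def2-SVP in the gas phase and a barrier is counted from the separated molecules. On this convention the saddle point carries a 6.5 kcal/mol barrier at ωB97M-V/def2-TZVP//B3LYP-D3(BJ)/def2-SVP in the gas phase, in electronic energy, above the separated molecules. This bare electronic energy is the bottom rung of a ladder of energy kinds. Zero-point energy is the next rung, and the calculation finds a 7.4 kcal/mol barrier at ωB97M-V/def2-TZVP//B3LYP-D3(BJ)/def2-SVP in the gas phase, in electronic energy with zero-point energy, above the separated molecules. The enthalpy of activation is the enthalpy of the transition state minus the enthalpy of the starting point. For this step the count comes to a 6.8 kcal/mol barrier at ωB97M-V/def2-TZVP//B3LYP-D3(BJ)/def2-SVP in the gas phase, in enthalpy, above the separated molecules. Free energy is the next kind, and here the saddle point carries an 18.8 kcal/mol barrier at ωB97M-V/def2-TZVP//B3LYP-D3(BJ)/def2-SVP in the gas phase, in free energy (harmonic, 1 atm), above the separated molecules. The low modes can be treated in another way, and that treatment brings a 19.6 kcal/mol barrier at ωB97M-V/def2-TZVP//B3LYP-D3(BJ)/def2-SVP in the gas phase, in free energy (low modes after Grimme, 1 atm), above the separated molecules. The standard state is the remaining choice on this ladder. Switching it yields a 16.9 kcal/mol barrier at ωB97M-V/def2-TZVP//B3LYP-D3(BJ)/def2-SVP in the gas phase, in free energy (harmonic, 1 M), above the separated molecules and a 17.7 kcal/mol barrier at ωB97M-V/def2-TZVP//B3LYP-D3(BJ)/def2-SVP in the gas phase, in free energy (low modes after Grimme, 1 M), above the separated molecules.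

Up to here every number has stood on the separated molecules. The two partners also form a complex, and that complex offers a starting point of its own. From the complex, the electronic count gives a 9.4 kcal/mol barrier at ωB97M-V/def2-TZVP//B3LYP-D3(BJ)/def2-SVP in the gas phase, in electronic energy, above the complex of the two partners. The enthalpy count from the same start comes to an 8.4 kcal/mol barrier at ωB97M-V/def2-TZVP//B3LYP-D3(BJ)/def2-SVP in the gas phase, in enthalpy, above the complex of the two partners. The free-energy count from there reaches a 12.1 kcal/mol barrier at ωB97M-V/def2-TZVP//B3LYP-D3(BJ)/def2-SVP in the gas phase, in free energy (low modes after Grimme, 1 M), above the complex of the two partners. How far apart do the two zeros lie? Counted from the complex of the two partners the barrier in electronic energy at B3LYP-D3(BJ)/def2-SVP in the gas phase is 4.2 kcal/mol higher than counted from the separated molecules. Keep basis-set superposition in mind: with a double-zeta basis, partners that sit close use each other's basis functions, so the complex and the saddle point both come out a few kcal/mol too low relative to the separated molecules.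

Where does the step lead? The path ends at `N#CC[SiH2:8][C@H:1]([F:9])[Cl:7]`, where C1 is bonded to both the former H8 and Si8. The step has a reaction energy of -64.8 kcal/mol at ωB97M-V/def2-TZVP//B3LYP-D3(BJ)/def2-SVP in the gas phase, in electronic energy, between the minima at the two ends of the path. The same path shows a reaction energy of -65.5 kcal/mol at B3LYP-D3(BJ)/def2-SVP in the gas phase, in electronic energy, between the minima at the two ends of the path.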